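The bonds to be made and broken stand in the labelled reaction `C/[CH:4]=[CH:1]/[N-:9][N+:8]#[C:3]C1OCCO1>>C[C@@H:4]1[CH:1]=[N:9][N:8]=[C:3]1C1OCCO1`. One new bond forms, C3-C4, and it closes a ring. No bond is drawn as breaking outright. In the reactant, N8 carries a positive formal charge and N9 a negative one, C3 is triply bonded to N8, C4 is doubly bonded to C1, and C1 is singly bonded to N9. In the product both formal charges are gone. N9-C1 rises to a double bond, C1-C4 drops to a single bond, and C3-N8 is drawn double where it was triple. The step drawn here, read from left to right, is a 1,5-electrocyclisation of an N-vinyl nitrile imine. The product is a five-membered ring with two neighbouring nitrogen atoms and two carbon-nitrogen double bonds. C4, which bears the methyl group, ends with four different neighbours, and C3 keeps the ring with two oxygen atoms.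

The drawing leaves three things open. How high is the saddle point between these two ends? From which point on the energy scale is that height counted? And how does the number move when the same structures are taken to other levels of theory?

Throughout, energies are given in electronic energy at ωB97M-V/def2-TZVP//B3LYP-D3(BJ)/def2-SVP in the gas phase and a barrier is counted from the reactant at its lowest located minimum, unless something else is named. The step faces a 14.1 kcal/mol barrier above the reactant at its lowest located minimum, in electronic energy at ωB97M-V/def2-TZVP//B3LYP-D3(BJ)/def2-SVP in the gas phase. The reactant is a single molecule, so no pair of separated partners enters the count. The starting point still has two forms: the lowest minimum of the reactant, and the minimum reached by following the path down from the saddle point to its reactant end. Do the two starting points give one number or two? From the second of them, the calculation finds a 13.8 kcal/mol barrier above the minimum at the reactant end of the path, in electronic energy at ωB97M-V/def2-TZVP//B3LYP-D3(BJ)/def2-SVP in the gas phase.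

Next comes the level of theory, with the geometries held fixed. Level after level on the same structures (the saddle point and the minima on both sides, from B3LYP-D3(BJ)/def2-SVP), the barrier in electronic energy above the reactant at its lowest located minimum in the gas phase reads 17.2 kcal/mol at B3LYP-D3(BJ)/def2-SVP, 18.8 kcal/mol at B3LYP/6-31G(d), 17.4 kcal/mol at B3LYP-D3(BJ)/def2-TZVP, 16.5 kcal/mol at ωB97X-D/def2-SVP and 14.1 kcal/mol at ωB97M-V/def2-TZVP. How far do three of these values lie from the level that produced the geometries? Set against B3LYP-D3(BJ)/def2-SVP, B3LYP/6-31G(d)//B3LYP-D3(BJ)/def2-SVP raises the barrier, counted from the reactant at its lowest located minimum, by 1.6 kcal/mol; both barriers are in electronic energy in the gas phase. Next, set against B3LYP-D3(BJ)/def2-SVP, B3LYP-D3(BJ)/def2-TZVP//B3LYP-D3(BJ)/def2-SVP moves the barrier, counted from the reactant at its lowest located minimum, by 0.2 kcal/mol: the two values count as about the same; both barriers are in electronic energy in the gas phase. In the third comparison, set against B3LYP-D3(BJ)/def2-SVP, ωB97X-D/def2-SVP//B3LYP-D3(BJ)/def2-SVP moves the barrier, counted from the reactant at its lowest located minimum, by 0.7 kcal/mol: the two values count as about the same; both barriers are in electronic energy in the gas phase.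

The saddle point leads on to the ring of the product. The step has a reaction energy of -48.4 kcal/mol between the minima at the two ends of the path, in electronic energy at ωB97M-V/def2-TZVP//B3LYP-D3(BJ)/def2-SVP in the gas phase. The same step shows a reaction energy of -36.2 kcal/mol between the minima at the two ends of the path, in electronic energy at B3LYP-D3(BJ)/def2-SVP in the gas phase.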